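Question: which bonds have to be made and broken between the labelled atoms in `[H]/N=[C:5](\C)[N+:7](=[C:8](C)C)[CH-:1]C>>[H]/N=[C:5](\C)[CH:1](C)[N:7]=[C:8](C)C`? In this step a carbon-carbon bond forms and a carbon-nitrogen bond breaks; the steps of its class, steps that start from one molecule, taken from a public data set and computed anew, all share this pattern of bonds between the same elements. In the steps of one class the same bonds change and the same ones share an atom; the members have at most 10 non-hydrogen atoms.

The new bond is C1-C5, and C5-N7 breaks. The unit made up of C5, its methyl group and its imine nitrogen thereby exchanges its point of attachment, N7, for the neighbouring atom C1. The reactant is one neutral molecule that carries two formal charges: N7 is a cationic nitrogen and C1 a carbanionic carbon, and these two atoms are directly bonded. N7 has three neighbours. C1 is one of them, and it bears one hydrogen and one methyl group. C8 is the second, joined to N7 by a double bond and bearing two methyl groups. C5 is the third, and it bears one methyl group and a double bond to a nitrogen that carries one hydrogen. At the saddle point, C1, C5 and N7 form a ring of three atoms, and C8 lies outside it. The product has no formal charges: C1 is a neutral carbon with four different substituents, C5 among them, and N7 is a neutral nitrogen with two neighbours, C1 and C8.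

In this class one molecule passes through the saddle point; level, geometries and harmonic frequencies: B3LYP-D3(BJ)/def2-SVP, gas phase; both barriers count from the minimum at the reactant end of the path. A barrier with zero-point energy is the electronic barrier plus the change in the energy that vibrations retain at absolute zero. For this step the calculation gives 21.4 kcal/mol in electronic energy and 20.6 kcal/mol with zero-point energy: its correction is -0.8 kcal/mol. Counted over 135 of the class's steps, the correction has a median of -1.7 kcal/mol; the middle four fifths reach from -2.8 kcal/mol to -1.0 kcal/mol; the step told here lies over that range. An estimate for a further step of the class: its electronic barrier with 1.7 kcal/mol taken off, give or take 1.1 kcal/mol; at least four counted steps in five bear that out. What the median correction gives here, 19.7 kcal/mol, misses the computed 20.6 kcal/mol by 0.9 kcal/mol: inside the margin; the margin is the longer of that range's two sides from the median, so a step beyond the end nearer the median can still lie inside it.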